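The reaction as drawn is `CC(C)(C)C=[C:9]=[O:2].CO[C:5](C)=[C:7]=O>>CO[C@@:5]1(C)/[C:9](=C/C(C)(C)C)[O:2][C:7]1=O`. In the first ketene, C9 is the central carbon, double-bonded to O2, and the carbon next to it carries one hydrogen and a tert-butyl group. In the second ketene, C5 is the outer carbon and bears a methoxy group and a methyl group, and C7 is the central carbon, which keeps its own oxygen.

Which bonds change? C5-C9 and C7-O2 are the new bonds. C5-C7 drops to a single bond, and C9-O2 drops to a single bond. In the product as drawn, C5, C9, O2 and C7 make up a four-membered ring, with an exocyclic double bond on C9 and a carbonyl oxygen on C7. As drawn, from left to right, this step is a [2+2] cycloaddition of two ketenes to a 4-alkylidene beta-lactone (the diketene type).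

Where do the structures of the path come from? The saddle point and the minima on both sides were optimised at B3LYP-D3(BJ)/def2-SVP, and each other level named below is a single point on those geometries. What does each of those levels do to the barrier? How high is the barrier at each of them? And what is the reaction energy at each?

The level is B3LYP-D3(BJ)/def2-SVP in the gas phase and the energies are given in electronic energy, unless something else is named; a barrier is counted from the separated molecules.

One change touches the basis set alone. In electronic energy in the gas phase, the change from B3LYP-D3(BJ)/def2-SVP to B3LYP-D3(BJ)/def2-TZVP//B3LYP-D3(BJ)/def2-SVP raises the barrier, counted from the separated molecules, by 2.9 kcal/mol.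

A second change keeps the basis set and replaces the functional. In electronic energy in the gas phase, the change from B3LYP-D3(BJ)/def2-SVP to ωB97X-D/def2-SVP//B3LYP-D3(BJ)/def2-SVP raises the barrier, counted from the separated molecules, by 2.5 kcal/mol.

A third level replaces functional and basis set alike. In electronic energy in the gas phase, the change from B3LYP-D3(BJ)/def2-SVP to M06-2X/6-31G(d)//B3LYP-D3(BJ)/def2-SVP raises the barrier, counted from the separated molecules, by 1.4 kcal/mol.

The fourth level does so as well. In electronic energy in the gas phase, the change from B3LYP-D3(BJ)/def2-SVP to PBE0-D3(BJ)/def2-TZVP//B3LYP-D3(BJ)/def2-SVP lowers the barrier, counted from the separated molecules, by 1.1 kcal/mol.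

How high, then, is the barrier itself? The geometry's own level gives a barrier of 17.2 kcal/mol in electronic energy above the separated molecules at B3LYP-D3(BJ)/def2-SVP in the gas phase. With the basis set changed, the calculation has a barrier of 20.0 kcal/mol in electronic energy above the separated molecules at B3LYP-D3(BJ)/def2-TZVP//B3LYP-D3(BJ)/def2-SVP in the gas phase. Next comes a barrier of 19.7 kcal/mol in electronic energy above the separated molecules at ωB97X-D/def2-SVP//B3LYP-D3(BJ)/def2-SVP in the gas phase. The third level gives a barrier of 18.6 kcal/mol in electronic energy above the separated molecules at M06-2X/6-31G(d)//B3LYP-D3(BJ)/def2-SVP in the gas phase. The fourth level gives a barrier of 16.1 kcal/mol in electronic energy above the separated molecules at PBE0-D3(BJ)/def2-TZVP//B3LYP-D3(BJ)/def2-SVP in the gas phase.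

Now the reaction energies, in the same order of levels. The geometry's own level gives a reaction energy of -39.2 kcal/mol in electronic energy between the separate, relaxed molecules of the two sides at B3LYP-D3(BJ)/def2-SVP in the gas phase. With the basis set changed, the calculation has a reaction energy of -32.6 kcal/mol in electronic energy between the separate, relaxed molecules of the two sides at B3LYP-D3(BJ)/def2-TZVP//B3LYP-D3(BJ)/def2-SVP in the gas phase. Next comes a reaction energy of -44.6 kcal/mol in electronic energy between the separate, relaxed molecules of the two sides at ωB97X-D/def2-SVP//B3LYP-D3(BJ)/def2-SVP in the gas phase. The third level gives a reaction energy of -44.5 kcal/mol in electronic energy between the separate, relaxed molecules of the two sides at M06-2X/6-31G(d)//B3LYP-D3(BJ)/def2-SVP in the gas phase. The fourth level gives a reaction energy of -41.7 kcal/mol in electronic energy between the separate, relaxed molecules of the two sides at PBE0-D3(BJ)/def2-TZVP//B3LYP-D3(BJ)/def2-SVP in the gas phase.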